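The question is how high the barrier of the step `CC[C:9](=[O:6])/[C:5]([N+](=O)[O-])=[C:1](/C)[O:2][SiH3:3]>>CC/[C:9]([O:6][SiH3:3])=[C:5](\[N+](=O)[O-])[C:1](C)=[O:2]` lies and what its transition state looks like.

What the forecaster could see were the structures, the bonds that change, the level and the medium; what it could not see was any number of the calculation. The step drawn here, read from left to right, is a 1,5-shift of a silyl group between the two oxygens of a silyl enol ether of a 1,3-dicarbonyl compound.

The drawing can be read as follows. In the reactant the silyl group is bonded to O2, and O2 is attached to C1. C1 carries a methyl group and is double-bonded to C5. C5 carries the nitro group and is joined to C9, the carbonyl carbon, which carries an ethyl group and whose oxygen is O6. In the product the silyl group is bonded to O6. The drawing therefore requires that O6-Si3 forms and O2-Si3 breaks. C1-O2 rises to a double bond and C9-C5 rises to a double bond. O6-C9 drops to a single bond and C5-C1 drops to a single bond.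

The forecaster reasoned that silicon would be caught by the lone pair of O6 as O2-Si3 stretched. The forecaster pictured silicon bound to both oxygens at once in a ring, in a five-coordinate arrangement. The forecaster argued that this shift should be comparatively easy because silicon would tolerate five-coordination well and the migrating group would never leave the molecule. It thought the nitro group on C5 would make O6 a weaker nucleophile toward silicon and slightly raise the cost, but that the same group would also stabilize the delocalized enolate-like character of the ring. The forecaster reasoned that the alkyl groups on C1 and C9 were spectators differing by one carbon, so a nearly symmetric transition state should result. It inferred that both silicon-oxygen distances should be about equal and stretched beyond a normal single bond. A central transition state was therefore expected. The forecaster reasoned that the barrier should reflect the cost of partially breaking a strong silicon-oxygen bond, offset by the formation of the new one and by the easy hypervalent geometry at silicon.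

How long are the two silicon-oxygen bonds at the saddle point? On the side of the breaking bond, the calculation has O2-Si3 at 1.74 Å at the reactant end of the path and O2-Si3 at 1.90 Å at the transition state. The forecast of 2.02 Å for O2-Si3 came out 0.12 Å too long, which counts as a hit. On the side of the forming bond, the optimised structures have O6-Si3 at 1.74 Å at the product end of the path and O6-Si3 at 1.90 Å at the transition state. The forecast of 2.02 Å for O6-Si3 came out 0.12 Å too long, which counts as a hit.

How far have the bonds come at that point? Bond orders are Wiberg bond orders in the IAO basis and charges are IAO charges, at B3LYP-D3(BJ)/def2-SVP. The two bonds to silicon appear as O6-Si3 with a bond order of 0.46 at the transition state and O2-Si3 with a bond order of 0.46. The carbon chain shows C9-C5 with a bond order of 1.27 and C5-C1 with a bond order of 1.27. The carbon-oxygen bonds show C1-O2 with a bond order of 1.44 and O6-C9 with a bond order of 1.45. O6-Si3 stands at 60% of its change in bond order, and O2-Si3 stands at 42% of its change in bond order. The two forming and breaking bonds have made 51% of their change in bond order on average. The step has a synchronicity of 0.82 at the transition state. The blind forecast that the transition state would be central holds: the saddle point is central.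

That leaves the energies. Energies are given in electronic energy at ωB97M-V/def2-TZVP//B3LYP-D3(BJ)/def2-SVP in the gas phase, unless something else is named, and a barrier is counted from the minimum at the reactant end of the path. Next comes a reaction energy of 0.7 kcal/mol in electronic energy between the minima at the two ends of the path at ωB97M-V/def2-TZVP//B3LYP-D3(BJ)/def2-SVP in the gas phase. For the step itself, the calculation gives a barrier in electronic energy above the minimum at the reactant end of the path at ωB97M-V/def2-TZVP//B3LYP-D3(BJ)/def2-SVP in the gas phase that comes to 4.7 kcal/mol. The blind forecast of 22.0 kcal/mol for the barrier in electronic energy above the minimum at the reactant end of the path at ωB97M-V/def2-TZVP//B3LYP-D3(BJ)/def2-SVP in the gas phase came out 17.3 kcal/mol too high.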